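The forecaster thought first of a ring. It pictured the amino hydrogen of one reactant and an ethyl carbon of the same molecule handed to the two ends of the other reactant's carbonyl group.

What do the drawn structures say? The reactants are `CC[CH:8]=[O:6]` and `C=[C:2]([NH2:3])[CH2:5]C`, and the products are `CC[CH:8]([OH:6])[CH2:5]C` and `C=[C:2]=[NH:3]`. C5-C8 forms and H3-O6 forms. C2-C5 breaks and N3-H3 breaks. C2-N3 rises to a double bond, and C8-O6 drops to a single bond. The reacting atoms O6, H3, N3, C2, C5 and C8 make up a ring of six atoms at the transition state.

How high did the forecaster expect the barrier to be? The forecaster reasoned that C5 is an ordinary saturated carbon with nothing beside it to take up charge. It reasoned that cutting the bond between a saturated and a vinylic carbon would cost a great deal. The forecaster concluded that the barrier should stand above those of ordinary ene steps or hydrogen transfers.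

Where did it expect the transition state to lie? The forecaster argued that the nitrogen cumulene among the products would be rich in energy, so that the step should cost energy overall. The forecaster inferred that the transition state would therefore be late.

What did it expect of the hydrogen? The forecaster judged the transfer of H3 to be the easy part of the change. It reasoned that O6 would need the hydrogen for C8 to accept an alkyl group. The forecaster expected H3 to sit largely on O6 at the transition state, and it expected N3-H3 to be stretched there. The transfer of carbon was expected to be the event that defines the barrier.

The saddle point and the energies are the RGD1 data set's: electronic energies at B3LYP-D3/TZVP in the gas phase, each side as the set optimised it, each molecule on its own. The set assigned the saddle point to this reaction with a trained classifier and reports no path followed from it at a DFT level. Bond orders (Wiberg, IAO basis) and IAO charges are ours, at B3LYP-D3(BJ)/def2-SVP on the set's geometries.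

Where is the hydrogen at the saddle point? On the oxygen side the optimised structure has an H3-O6 distance of 1.23 Å at the transition state. Concerning this new bond, the forecast of 1.05 Å for H3-O6 came out 0.18 Å too short.

On the nitrogen side the same structure shows an N3-H3 distance of 1.23 Å. The forecast of 1.55 Å for N3-H3 came out 0.32 Å too long.

And the two carbon contacts? The geometry has a C5-C8 distance of 2.14 Å and a C2-C5 distance of 2.25 Å.

How far has each bond come in bond order? For the two bonds that form, C5-C8 stands at 49% of its change in bond order, and H3-O6 stands at 45% of its change in bond order. For the two bonds that break, C2-C5 stands at 66% of its change in bond order, and N3-H3 stands at 47% of its change in bond order. Within the breaking pair, C2-C5 is further along than N3-H3 at the transition state. The two bonds that only change their order appear as C2-N3 with a bond order of 1.58 at the transition state and C8-O6 with a bond order of 1.35.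

What does that make of the whole? Over all four, the four forming and breaking bonds have made 52% of their change in bond order on average. The calculation also assigns a synchronicity of 0.91 at the transition state. As for the place of the saddle point between the two sides, the blind forecast that the transition state would be late does not hold: the transition state is central.

What is the energy balance? Between reactants and products the calculation finds a reaction energy that comes to 15.6 kcal/mol. For the way back there is a 68.4 kcal/mol reverse barrier above the separate products.

How high is the climb in the forward direction? The computed energies give a barrier above the separate reactants that comes to 84.0 kcal/mol. On this height, the blind forecast of 82.0 kcal/mol for the barrier came out 2.0 kcal/mol too low, which counts as a hit.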